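The one bond that has to be made in `CC(=O)N(C)[C:9](=[CH2:6])[N-:5][N+:8]#[C:2]C>>CC(=O)N(C)[C:9]1=[N:5][N:8]=[C:2](C)[CH2:6]1` is C2-C6, and every bond of the reactant stays in place, with C2-N8, C9-C6 and N5-C9 changing order.

As drawn, from left to right, this step is a 1,5-electrocyclisation of an N-vinyl nitrile imine.

What is the starting molecule? The reactant `[CH2:6]=[C:9]([N-:5][N+:8]#[C:2]C)N(C)C(C)=O` is an open chain of five labelled atoms, running C6, C9, N5, N8, C2. C6 is a terminal methylene carbon with two hydrogens, and it is double-bonded to C9. C9 has three neighbours: C6, N5 and an amide nitrogen. That amide nitrogen carries a methyl group and an acetyl group, and neither of these groups has a bond on the list of changes.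

Where do the formal charges stand? N5 bears the negative charge and has two neighbours, C9 and N8. N8 bears the positive charge and is triply bonded to C2. C2 stands at the other end of the chain and carries a methyl group. The two charges sit on adjacent nitrogens, and the molecule as a whole is neutral.

What happens at each of the drawn bonds? C2-C6 forms, joining the two ends of the chain, so a ring closes. C9-C6 drops to a single bond. N5-C9 rises to a double bond. C2-N8 drops to a double bond.

What is new in the product? The product `CC(=O)N(C)[C:9]1=[N:5][N:8]=[C:2](C)[CH2:6]1` holds a five-membered ring and carries no formal charges. C6 is now a ring methylene between C9 and C2, C9 keeps the amide nitrogen, and C2 keeps its methyl group.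

In this class one molecule passes through the saddle point; level, geometries and harmonic frequencies: B3LYP-D3(BJ)/def2-SVP, gas phase; both barriers count from the reactant at its lowest located minimum. The energy that vibrations keep at absolute zero, the zero-point energy, differs between starting point and saddle point: that difference is added. 16.2 kcal/mol in electronic energy, 15.9 kcal/mol with zero-point energy: a correction of -0.3 kcal/mol. 99 reactions of the class are counted: their median correction is -0.7 kcal/mol, and four of five run from -0.8 kcal/mol to -0.5 kcal/mol. Among these reactions a correction of -0.7 kcal/mol brought the electronic barrier to the one with zero-point energy, within a margin of 0.2 kcal/mol, in at least four cases in five. Here: 15.5 kcal/mol with the median correction, 15.9 kcal/mol by the calculation: 0.4 kcal/mol apart, outside the margin.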